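`C[Si](C)(C)/[CH:7]=[CH:3]/[CH2:8][O:4][CH:5]=[CH2:6]>>C[Si](C)(C)[C@@H:7]([CH2:6][CH:5]=[O:4])[CH:3]=[CH2:8]`

`Cl/[CH:7]=[CH:3]/[CH2:8][O:4][CH:5]=[CH2:6]>>Cl[C@@H:7]([CH2:6][CH:5]=[O:4])[CH:3]=[CH2:8]`

Taken from left to right as drawn, the one reaction is a Claisen-type [3,3]-sigmatropic rearrangement of an allyl vinyl or allyl aryl ether, sulfide or amine and so is the other.

The single change between the two structures is the group on C7: the trimethylsilyl member has a trimethylsilyl group there, the chloro member a chlorine atom. On the left-hand side of each reaction stands an open-chain ether. O4 carries a vinyl unit, C5 and C6, on one side and a methylene carbon, C8, on the other; C8 is joined to C3, and C3 is double-bonded to C7. On the right-hand side of each stands an aldehyde with its carbonyl at C5 and O4. C6 is now a methylene link between C5 and C7, and C3 and C8 make up a terminal vinyl unit on C7. For both members the bond changes read alike. C6-C7 forms and O4-C8 breaks. C5-O4 rises to a double bond, C8-C3 rises to a double bond, C6-C5 drops to a single bond and C3-C7 drops to a single bond. The varied group sits on C7 on both sides of both reactions, so it is attached directly to an atom whose bonds change: on the left to a carbon of the double bond with C3, on the right to the carbon that holds the new bond to C6.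

A reaction energy is, for both members, the difference between the reactant and the product, each at its lowest located minimum, left-hand side subtracted from right-hand side; reactants and products keep the structures optimised at B3LYP-D3(BJ)/def2-SVP, where their harmonic frequencies are computed as well; reaction energies are ranked with their signs, the more negative being the lower, and not ranked at 1.0 kcal/mol or less apart; the level B3LYP-D3(BJ)/def2-SVP and the gas phase are common to the four reaction energies; free energy is meant at 298.15 K, with each molecule as an ideal gas at 1 atm.

For the reaction energy in electronic energy the calculation returns -17.1 kcal/mol for the trimethylsilyl member and -15.4 kcal/mol for the chloro member: a difference of 1.7 kcal/mol, and the trimethylsilyl member lies lower.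

Taken in free energy, the reaction energy is -16.5 kcal/mol in the trimethylsilyl member's case and -16.4 kcal/mol in the chloro member's: a difference of 0.1 kcal/mol, too close to call.

The chloro member's reaction energy less the trimethylsilyl member's equals the energy of an exchange on paper, in which the chloro member's reaction runs forwards and the trimethylsilyl member's backwards.

The trimethylsilyl member's reaction energy shifts by +0.6 kcal/mol between electronic energy and free energy; the chloro member's shifts by -1.0 kcal/mol: the difference goes from +1.7 kcal/mol to +0.1 kcal/mol, a change of 1.6 kcal/mol.

Within the class (1,477 counted pairs from 1,515 reactions), by size, reaction energies shift by 0.7 kcal/mol in the median and differences change by 0.6 kcal/mol; eight in ten differences change by no more than 1.2 kcal/mol; ranking is possible in electronic energy for 1,083 pairs: in free energy the ranking comes out the same in 939, opposite in none, too close to call in 144; that count includes this pair.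

Given a further pair from this class, estimate the difference in free energy by the one in electronic energy; eight times out of ten the two lie within 1.2 kcal/mol; in 939 of the 1,083 ranked pairs the lower member stays the same; single reaction energies are shifted more, but less than twice as much: 0.7 kcal/mol against 0.6 kcal/mol in the median; what is measured is the change of the kind of energy, not the error of the harmonic treatment.

This pair: a change of 1.6 kcal/mol in the difference, outside the 1.2 kcal/mol that covers eight pairs in ten; the ranking that can be given in electronic energy, with the trimethylsilyl member lower, is too close to call in free energy.

How often such an estimate holds was counted on some computed cases of the class; for further cases it may hold less often.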